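Question: for the cycloaddition `C1CC1[C:7]([CH:9]=[CH2:1])=[CH2:4].O=C[CH:3]=[CH2:6]>>O=C[C@@H:3]1[CH2:4][C:7](C2CC2)=[CH:9][CH2:1][CH2:6]1`, how does the computed barrier differ from one level of theory to another when all levels use one set of optimised structures?

Two bonds have to be made: C1-C6 forms and C4-C3 forms. In the diene `C1CC1[C:7]([CH:9]=[CH2:1])=[CH2:4]`, C1-C9 drops to a single bond and C7-C4 drops to a single bond, while C9-C7 rises to a double bond. In the partner `O=C[CH:3]=[CH2:6]`, C6-C3 drops to a single bond. C7 carries the cyclopropyl group and C3 carries the aldehyde group, and both groups pass unchanged into the product `O=C[C@H]1CCC=C(C2CC2)C1`. At the saddle point the reacting atoms form a ring of six atoms; the diene is s-cis and the approach is exo. The saddle point and the minima on both sides were optimised at B3LYP-D3(BJ)/def2-SVP in the gas phase; every other level enters as a single point on those structures.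

How high is the barrier, and what does each of the other four levels do to it? An energy needs its convention: what follows is electronic energy at B3LYP-D3(BJ)/def2-SVP in the gas phase wherever nothing else is named, with each barrier counted from the separated molecules.

The shifts come before the barriers. The level that keeps the name of the geometry's own level apart from its dispersion term is taken up at the start: set against B3LYP-D3(BJ)/def2-SVP, B3LYP/def2-SVP//B3LYP-D3(BJ)/def2-SVP raises the barrier, counted from the separated molecules, by 8.2 kcal/mol, both in electronic energy in the gas phase. Next the basis set is exchanged: set against B3LYP-D3(BJ)/def2-SVP, B3LYP-D3(BJ)/6-31G(d)//B3LYP-D3(BJ)/def2-SVP moves the barrier, counted from the separated molecules, by 0.6 kcal/mol, which counts as about the same, both in electronic energy in the gas phase. Then come the two levels with other names. For one of them, set against B3LYP-D3(BJ)/def2-SVP, M06-2X/6-311+G(d,p)//B3LYP-D3(BJ)/def2-SVP raises the barrier, counted from the separated molecules, by 5.1 kcal/mol, both in electronic energy in the gas phase. For the remaining one, set against B3LYP-D3(BJ)/def2-SVP, PBE0-D3(BJ)/def2-SVP//B3LYP-D3(BJ)/def2-SVP lowers the barrier, counted from the separated molecules, by 1.9 kcal/mol, both in electronic energy in the gas phase.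

What are the barriers themselves, level by level? In the calculation, the barrier in electronic energy above the separated molecules in the gas phase, always with the saddle point and the minima on both sides as optimised at B3LYP-D3(BJ)/def2-SVP, comes to 10.2 kcal/mol at B3LYP-D3(BJ)/def2-SVP, 18.4 kcal/mol at B3LYP/def2-SVP, 9.7 kcal/mol at B3LYP-D3(BJ)/6-31G(d), 15.3 kcal/mol at M06-2X/6-311+G(d,p) and 8.3 kcal/mol at PBE0-D3(BJ)/def2-SVP.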